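Start with the bonds that have to be made and broken, named by their labels, in this reaction: `COC(=O)[C@@]1(CO)C[C@H:1]2[CH:7]=[CH:4][C@@H:5]1[N:6]=[N:9]2>>COC(=O)[C@@]1(CO)C[CH:1]=[CH:7][CH:4]=[CH:5]1.[N:9]#[N:6]`. As drawn, from left to right, this step is a retro-Diels-Alder loss of dinitrogen from the bicyclic adduct of an azine and an alkene. Which bonds break? C1-N9 and N6-C5, and no new bond joins two atoms that stood apart in the reactant. What is the reactant? You have a six-membered carbocycle holding C1, C7, C4 and C5, with a double bond between C7 and C4, and a two-nitrogen bridge with its double bond N6-N9 spanning C1 and C5. Two unlabelled atoms complete the carbocycle: a methylene bonded to C1, and a quaternary carbon bonded to C5 that bears the methyl ester group and the hydroxymethyl group. C1 and C5 each carry one hydrogen. What is new in the products? N9-N6 rises to a triple bond and leaves as dinitrogen. C1-C7 and C5-C4 each rise to a double bond, and C4-C7 drops to a single bond, giving a cyclohexadiene whose diene runs C1, C7, C4, C5. The geometries come from B3LYP-D3(BJ)/def2-SVP; the barriers, electronic energies in the gas phase, count from the reactant at its lowest located minimum. +1.2 kcal/mol: by so much this step's barrier moves from M06-2X/def2-TZVP, 10.5 kcal/mol, to ωB97M-V/def2-TZVP, 11.7 kcal/mol. Among the 376 steps of its class computed alike the median move is +1.3 kcal/mol; between +1.2 kcal/mol and +1.5 kcal/mol lie eight of ten: this step lies at the lower edge of that span. What carries over to a next step computed alike is the barrier at M06-2X/def2-TZVP plus the class's median, with an allowance of 0.2 kcal/mol, as an estimate of the barrier at ωB97M-V/def2-TZVP: the sum lay that near in eight of ten or more of the steps counted. This step itself: 10.5 kcal/mol at M06-2X/def2-TZVP against 11.7 kcal/mol at ωB97M-V/def2-TZVP, 1.2 kcal/mol apart; with the median added 11.8 kcal/mol, 0.1 kcal/mol apart: within the allowance. None of the 376 steps counted is this step.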